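`COc1cccc([C@@:8]2(C)[CH2:2][C:6](=O)[N:1]2C)c1`

Bonds to track: C2-C6 and C8-N1, in this step: `COc1cccc([C@@:8]2(C)[CH2:2][C:6](=O)[N:1]2C)c1>>COc1cccc([C:8](C)=[CH2:2])c1.C[N:1]=[C:6]=O`. Both of those bonds break. Going by the drawing, C2-C8 rises to a double bond in the alkene, and N1-C6 rises to a double bond in the isocyanate. The step drawn here, read from left to right, is a [2+2] cycloreversion of a beta-lactam to an alkene and an isocyanate.

What sits where, for my own later reading. The reactant has a four-membered ring. C8 is the ring carbon with no hydrogen on it: it carries a methyl group and the aryl ring with its methoxy group, and both stay on it in the alkene. C2 is the ring methylene and ends as the terminal methylene of the alkene. N1 carries a methyl group, C6 carries the carbonyl oxygen, and both of these atoms end up in the isocyanate. C2-C6 and C8-N1 share no atom.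

What has to be settled? Do those two bonds go at one pace, or does one of them run ahead of the other? Which atoms take up charge on the way? How high is the climb, and where does the step end?

Start with the distances: the optimised reactant has a C2-C6 distance of 1.54 Å at the reactant end of the path and a C8-N1 distance of 1.48 Å. The saddle point has lengths of 1.66 Å for C2-C6 and 2.57 Å for C8-N1 at the transition state, and it comes with a single imaginary frequency of 116i cm-1. Which of the two bonds carries the motion in that mode? Of the stretching of the two breaking bonds in the imaginary mode, C8-N1 makes up 61%.

For how far each bond has come, a note on terms: the charges are IAO charges and the bond orders are of Wiberg's kind, in the IAO basis, at B3LYP-D3(BJ)/def2-SVP. C2-C6 has covered 23% of the way to its product bond order at the transition state, and C8-N1 has covered 85% of the way to its product bond order. C8-N1 is further along than C2-C6 at the transition state. In bond orders, the bond order of C2-C6 at the transition state, 0.72, is larger than that of C8-N1, 0.14. On average the two breaking bonds stand at 54% of their change in bond order at the transition state, and the transition state is central.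

Now the charge on the two ends of C8-N1. N1 has -0.19 e on N1 at the reactant end of the path, against -0.43 e on N1 at the transition state. C8 has 0.14 e on C8 at the reactant end of the path, against 0.19 e on C8 at the transition state.

Now the climb. The level is ωB97M-V/def2-TZVP//B3LYP-D3(BJ)/def2-SVP in the gas phase, the energies are given in free energy (low modes after Grimme, 1 M) and a barrier is counted from the minimum at the reactant end of the path, unless something else is named. The calculation gives a barrier of 49.1 kcal/mol at ωB97M-V/def2-TZVP//B3LYP-D3(BJ)/def2-SVP in the gas phase, in free energy (low modes after Grimme, 1 M), above the minimum at the reactant end of the path. As for where the step ends, the computed result is a reaction energy of 8.7 kcal/mol at ωB97M-V/def2-TZVP//B3LYP-D3(BJ)/def2-SVP in the gas phase, in free energy (low modes after Grimme, 1 M), between the minima at the two ends of the path.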